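I start with the rings. I see a pair of quinoline units, each a benzene ring fused to a pyridine ring, and a single bond joins them from pyridine carbon to pyridine carbon: `[c:4]1([NH:5][C:3]([CH3:7])=[O:6])[cH:2]ccc2ccc(-c3cnc4ccccc4c3)nc12`. In one unit that bond leaves the carbon beside the ring nitrogen. The benzene ring of that same unit carries C4, and C4 has C2 on one side and a fusion carbon on the other. That fusion carbon bears the ring nitrogen. C4 holds N5. N5 holds H5 and C3. C3 holds O6 and the methyl carbon C7, which makes an acetyl group on the nitrogen.

The step is a rotation around the carbon-nitrogen bond in an N-aryl amide. I look along C3-N5, with O6 and C7 on one end and H5 and C4 on the other. Both geometries and energies were taken from the neural network potential OrbMol v2.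

The drawing leaves questions. Which neighbour faces O6 at each end of the step? How far does the turn go? Which way do the groups on N5 go at the saddle? Does C3-N5 stretch part way round? Does N5 stay flat or fold? Do C3-O6 and C3-C7 respond? Does N5-C4 sit still while C3-N5 turns? How tall is the climb, and where does the step end?

I take the ends first. The side of O6 is held by C4 in the form it leaves and by H5 in the form it reaches. In the form it leaves the dihedral angle O6-C3-N5-H5 is about 180°, at the saddle point 68°, in the form it reaches about 15°. The dihedral angle O6-C3-N5-C4 is about 0° in the form it leaves, -67° at the transition state and about 175° in the form it reaches. At the saddle point both groups on N5 lean toward O6, one on each face of the carbonyl plane.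

Now the axis itself. C3-N5 moves from 1.37 Å in the form it leaves to 1.44 Å in the transition state and to 1.38 Å in the form it reaches. The angle sum at N5 is 360° in the form it leaves, about 345° at the transition state and 358° in the form it reaches. I check the carbonyl and the methyl side. At the saddle point C3-O6 stands at 1.20 Å; it is 1.22 Å in the form it leaves and 1.21 Å in the form it reaches. C3-C7 is 1.51 Å in the form it leaves, 1.50 Å at the transition state and 1.51 Å in the form it reaches.

Then the ring side. N5-C4 turns as well on the way. At the transition state the departure from flat about N5-C4 comes to about 30°; it is about 0° in the form it leaves and about 40° in the form it reaches.

That is the shape along this path. Just one of the two paths over the top was computed. Now the energies.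

Gas-phase electronic energy is meant, counted from the starting minimum, if nothing else is said. I read a climb of 17.0 kcal/mol in electronic energy to the saddle point. The path began from a single starting conformer. The step ends 5.0 kcal/mol above its start in electronic energy. I note 12.0 kcal/mol in electronic energy for the reverse step. I also take 16.7 kcal/mol as the free energy of activation at 298 K (low modes treated after Grimme). In free energy at 298 K the end lies at 5.7 kcal/mol against the start. The potential aims to copy ωB97M-V with def2-TZVPD.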